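The dipole `C/[N+:6]([CH2-:4])=[CH:7]/[C:2](C)=O` has N6 in the middle, carrying a methyl group and flanked by two unlike carbons. C4 is a bare methylene end with the formal negative charge as drawn, while C7 carries one hydrogen and an acetyl group, attached through its carbonyl carbon C2, and is tied to N6 by the drawn double bond. The alkene `C[C:1](C(F)(F)F)=[CH2:5]` is unsymmetrical too: C5 is a bare methylene end, and C1 bears a methyl group and a trifluoromethyl group and no hydrogen. Two new carbon-carbon bonds must form, one at each end of the dipole, and the drawn double bonds C5-C1 and N6-C7 each drop to a single bond. Every product drawn is a five-membered ring of four carbons and one nitrogen.

The fork lies in which end meets which. One pairing joins C7 to C5 and C4 to C1, as in `C/[N+:6]([CH2-:4])=[CH:7]/[C:2](C)=O.C[C:1](C(F)(F)F)=[CH2:5]>>C[N:6]1[CH2:4][C@@:1](C)(C(F)(F)F)[CH2:5][C@@H:7]1[C:2](C)=O`. The two substituted carbons stand apart in the ring of `C[C:2](=O)[C@H:7]1[CH2:5][C@:1](C)(C(F)(F)F)[CH2:4][N:6]1C`, with C5 between them. The other pairing joins C7 to C1 and C4 to C5, as in `C/[N+:6]([CH2-:4])=[CH:7]/[C:2](C)=O.C[C:1](C(F)(F)F)=[CH2:5]>>C[N:6]1[CH2:4][CH2:5][C@@:1](C)(C(F)(F)F)[C@@H:7]1[C:2](C)=O`. The two substituted carbons are bonded to each other in `C[C:2](=O)[C@@H:7]1[N:6](C)[CH2:4][CH2:5][C@@:1]1(C)C(F)(F)F`. Each pairing comes in two shapes, named by the methyl group of the alkene: in endo it points to the side of the dipole's middle atom, in exo away from it. Four paths result: the exo substituted carbons apart path, the endo substituted carbons apart path, the exo substituted carbons bonded path and the endo substituted carbons bonded path. All four transition states are s-cis at the carbonyl group on C7.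

The forecaster reasoned that C7 and C1 would be the two encumbered centres. The apart paths should keep these centres separated by a methylene. In the bonded paths the acetyl group would be pressed against the methyl and trifluoromethyl groups, and the forecaster expected that this would cost noticeably more. The forecaster expected that both bonded paths would have barriers above both apart paths. The alkene was thought to offer no conjugating group that could reward endo. The forecaster judged that exo would lie below endo in each pairing. That penalty should be largest in the bonded paths, where the acetyl and trifluoromethyl groups would sit on adjacent carbons. The barriers should rise from the exo substituted carbons apart path through the endo substituted carbons apart path and the exo substituted carbons bonded path to the endo substituted carbons bonded path.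

Unless something else is named, an energy here is an electronic energy at ωB97M-V/def2-TZVP on geometries from B3LYP-D3(BJ)/def2-SVP in the gas phase and a barrier is counted from the separated molecules. The blind forecast that the barriers would rise in the order the exo substituted carbons apart path, the endo substituted carbons apart path, the exo substituted carbons bonded path and the endo substituted carbons bonded path does not hold: in rising order of the barrier in electronic energy above the separated molecules at ωB97M-V/def2-TZVP//B3LYP-D3(BJ)/def2-SVP in the gas phase: the exo substituted carbons apart path, 1.9 kcal/mol, and the exo substituted carbons bonded path, 1.9 kcal/mol, about the same; the endo substituted carbons apart path, 5.2 kcal/mol; the endo substituted carbons bonded path, 7.2 kcal/mol.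

The saddle points themselves come next. By bond order is meant the Wiberg bond order in the IAO basis, by charge the IAO charge, at B3LYP-D3(BJ)/def2-SVP. The transition state is early in all four paths. In the apart pairing, C4-C1 at the transition state of the exo substituted carbons apart path, 2.30 Å, is shorter than C7-C5, 2.40 Å, and C4-C1 at the transition state of the endo substituted carbons apart path, 2.32 Å, is shorter than C7-C5, 2.42 Å. In the bonded pairing, C7-C1 at the transition state of the exo substituted carbons bonded path, 2.69 Å, is longer than C4-C5, 2.19 Å, and C7-C1 at the transition state of the endo substituted carbons bonded path, 2.62 Å, is longer than C4-C5, 2.19 Å. At the transition state of the exo substituted carbons bonded path, C7-C1 is less advanced than C4-C5. On the alkene carbons, the calculation gives a charge of -0.28 e on C5 at the transition state of the exo substituted carbons apart path and a charge of -0.08 e on C1. The same two atoms carry a charge of -0.29 e on C5 at the transition state of the exo substituted carbons bonded path and a charge of -0.06 e on C1.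

The two exo paths can now be set beside each other. The barrier in electronic energy above the separated molecules at ωB97M-V/def2-TZVP//B3LYP-D3(BJ)/def2-SVP in the gas phase of the exo substituted carbons bonded path and that of the exo substituted carbons apart path lie 0.0 kcal/mol apart, which counts as about the same. The exo substituted carbons bonded path and the exo substituted carbons apart path lie too close to name a winner. Turning to the third path, the barrier in electronic energy above the separated molecules at ωB97M-V/def2-TZVP//B3LYP-D3(BJ)/def2-SVP in the gas phase of the exo substituted carbons bonded path lies 3.3 kcal/mol below that of the endo substituted carbons apart path. For the fourth path, the barrier in electronic energy above the separated molecules at ωB97M-V/def2-TZVP//B3LYP-D3(BJ)/def2-SVP in the gas phase of the endo substituted carbons bonded path lies 5.3 kcal/mol above that of the exo substituted carbons bonded path. The series has a range of 5.3 kcal/mol between the lowest and the highest value of the barrier in electronic energy above the separated molecules at ωB97M-V/def2-TZVP//B3LYP-D3(BJ)/def2-SVP in the gas phase in the series. The exo paths also carry a barrier on the exo substituted carbons apart path of -2.8 kcal/mol in electronic energy above the separated molecules at B3LYP-D3(BJ)/def2-SVP in the gas phase and a barrier on the exo substituted carbons bonded path of -4.4 kcal/mol in electronic energy above the separated molecules at B3LYP-D3(BJ)/def2-SVP in the gas phase. The endo paths also carry a barrier on the endo substituted carbons apart path of 1.0 kcal/mol in electronic energy above the separated molecules at B3LYP-D3(BJ)/def2-SVP in the gas phase and a barrier on the endo substituted carbons bonded path of 1.5 kcal/mol in electronic energy above the separated molecules at B3LYP-D3(BJ)/def2-SVP in the gas phase.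

Now the reaction energies. In rising order of the reaction energy in electronic energy between the separate, relaxed molecules of the two sides at ωB97M-V/def2-TZVP//B3LYP-D3(BJ)/def2-SVP in the gas phase: the endo substituted carbons apart path, -58.8 kcal/mol; the exo substituted carbons apart path, -56.9 kcal/mol, and the exo substituted carbons bonded path, -56.8 kcal/mol, about the same; the endo substituted carbons bonded path, -55.2 kcal/mol. Does the reaction energy go along with the barrier here?

Among the four paths, in three of the five pairs that differ in both, the lower barrier in electronic energy above the separated molecules at ωB97M-V/def2-TZVP//B3LYP-D3(BJ)/def2-SVP in the gas phase goes with the lower reaction energy between the separate, relaxed molecules of the two sides, in the other two with the higher: the two do not go one way together.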